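`[Cu:4]<-1([B:1]2OC(C)(C(C)(C)O2)C)(<-[C:2]2N(C(C)=C(N2C)C)C)<-[CH2:5]=[CH:3]1CNC(COc1ccc(cc1)-c1cn(c(cc1)=O)C)=O`

Our organic partner is an allyl amide, and it sits on copper through its alkene, with C3 and C5 held side-on by Cu4: `[Cu:4]<-1([B:1]2OC(C)(C(C)(C)O2)C)(<-[C:2]2N(C(C)=C(N2C)C)C)<-[CH2:5]=[CH:3]1CNC(COc1ccc(cc1)-c1cn(c(cc1)=O)C)=O>>[Cu:4]([C@H:3](CNC(=O)COc1ccc(-c2ccc(=O)n(c2)C)cc1)[CH2:5][B:1]1OC(C)(C(C)(C)O1)C)<-[C:2]1N(C(C)=C(N1C)C)C`. C3 carries the methylene that leads to the amide nitrogen, and C5 is the end carbon of the alkene. Beyond the amide lies an aryl ether, and the group at the far end is a methyl pyridone ring. The step is the shift of a boryl group from copper to the end carbon of a bound alkene. The boryl group on the metal is a pinacol boronate, attached through B1, with boron in a five-membered ring alongside two oxygens. In the starting complex Cu4 carries a tetramethyl imidazolylidene carbene. Its carbon on the metal is C2. As drawn, C5-B1 forms, and Cu4-B1 and Cu4-C5 break. In the end structure C3 is a stereocentre, attached to Cu4, and the carbene is still on the metal.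

The drawing leaves several matters open, and we put them as questions. Does the opposite placement of metal and boron enter our account? The drawing set the direction of addition, the calculation did not choose it, and the direction with Cu4 on C5 is not told here. Do the amide or the pyridone take any part? No other reactive group of the molecule was examined. Which spin state do we assign? The complex was taken as a singlet throughout.

The origin of the coordinates and energies is a neural network potential named OrbMol v2; OrbMol v2 imitates ωB97M-V/def2-TZVPD, and a small network taught at this level on like steps corrected both geometries and energies. Now we walk the three points. Does copper let go of boron on the way up? Cu4-B1 moves from 2.04 Å in the first minimum to 2.05 Å at the saddle point. And does it let go of the end carbon? In the first minimum Cu4-C5 is 2.00 Å, at the transition state 1.97 Å, in the second minimum 2.93 Å. What happens to the alkene carbons as boron moves over? C3-C5 is 1.39 Å in the first minimum, 1.48 Å in the transition state and 1.55 Å in the second minimum. Does copper slide onto C3 as it leaves C5? In the first minimum Cu4-C3 is 2.09 Å, at the saddle point 2.02 Å, in the second minimum 1.96 Å. What does the carbene do meanwhile? Cu4-C2 passes from 1.97 Å in the first minimum to 1.91 Å in the transition structure and to 1.94 Å in the second minimum. How does the new bond look once it is made? C5-B1 is 1.55 Å in the second minimum. No length is given for C5-B1 in the transition structure, where the method is less certain.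

What does the climb cost, and what does the step give back? Counting starts at the first minimum, in gas-phase electronic energy. Going forward, we meet a 10.3 kcal/mol barrier. The barrier is that of one initial conformer. The end lies 31.2 kcal/mol below the start. From that end point we face a return barrier of 41.5 kcal/mol.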